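`CC(C)[CH:2]=[C:1]=O.CC(C)[CH:9]=[C:6]=O`

Both reactions share one partner, the isopropyl ketene `CC(C)C=C=O`. Its end carbon, C9, carries the isopropyl group and one hydrogen, and its central carbon, C6, carries the oxygen. The other molecule has the same skeleton, with C2 as its end carbon and C1 as its central carbon. Both reactions make the same two new bonds, C2-C6 and C1-C9, in the same step: each central carbon joins the end carbon of the other molecule. C2-C1 drops to a single bond, and C9-C6 drops to a single bond. Both products are four-membered rings with two ketone groups, `CC(C)[C@H:2]1[C:6](=O)[C@H:9](C(C)C)[C:1]1=O` and `CC(C)[C@H]1C(=O)[C@H](Cl)C1=O`.

One thing differs: the group on C2. The isopropyl member starts from a second molecule of `CC(C)C=C=O`, and the chloro member starts from `O=[C:1]=[CH:2]Cl`. The group sits directly on a reacting atom: C2 is one end of the new bond C2-C6, and it is the neighbour of C1, one end of the new bond C1-C9. C6 and C9 belong to the unchanged partner.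

That leaves plain questions. How high is the barrier with each group on C2? At the transition state, how far has the bond at C2 come in each member? Does C1-C9, one atom away from the group, respond too? How evenly do the two new bonds come in? And where does each reaction end?

On the energy scale used from here on, barriers are counted from the separated molecules; unless something else is named they are given in electronic energy, in the gas phase, at ωB97M-V/def2-TZVP//B3LYP-D3(BJ)/def2-SVP. For the group on C2, going from the isopropyl member to the chloro member raises the barrier in electronic energy above the separated molecules at ωB97M-V/def2-TZVP//B3LYP-D3(BJ)/def2-SVP in the gas phase by 5.3 kcal/mol, from 16.7 kcal/mol to 22.0 kcal/mol.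

Now to the transition state of each member, one bond at a time, with a word on the yardstick: by bond order is meant the Wiberg bond order in the IAO basis, at B3LYP-D3(BJ)/def2-SVP. C2-C6 stands at the atom with the group, and it comes up now. In the calculation, the share of its change in bond order that C2-C6 has made at the transition state of the chloro member, 63%, is smaller than that at the transition state of the isopropyl member, 71%. Set against the other new bond, at the transition state of the isopropyl member, C2-C6 is further along than C1-C9, and at the transition state of the chloro member, C2-C6 is further along than C1-C9.

Next comes C1-C9, one atom away from the group, along with how evenly the bonds change. The two members are about the same in the share of its change in bond order that C1-C9 has made and the synchronicity, all at the transition state. Across the pair, on average the two forming bonds stand at 43% of their change in bond order at the transition state of the isopropyl member, and on average the two forming bonds stand at 38% of their change in bond order at the transition state of the chloro member.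

Then the end of the reaction, with both products formed. The reaction energy in electronic energy between the separate, relaxed molecules of the two sides at ωB97M-V/def2-TZVP//B3LYP-D3(BJ)/def2-SVP in the gas phase for the isopropyl member, -30.4 kcal/mol, is higher than that for the chloro member, -32.1 kcal/mol.

Back to the two barriers once more: the barrier in electronic energy above the separated molecules at B3LYP-D3(BJ)/def2-SVP in the gas phase for the isopropyl member, 12.8 kcal/mol, is lower than that for the chloro member, 17.3 kcal/mol.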